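Student: How do I compare the ways in which this dipole and this imine can join up?

Tutor: Which end of the imine does the dipole's oxygen bond to, and what comes with each choice? Let us start from the drawings. The dipole is `C1CC1[N+:9](=[CH2:4])[O-:8]`: N9 carries C4 through a double bond, O8 through a single bond, and a cyclopropyl group. The imine is `FC(F)(F)[N:7]=[CH2:5]`, with the trifluoromethyl group on N7.

In one pairing, drawn as `C1CC1[N+:9](=[CH2:4])[O-:8].FC(F)(F)[N:7]=[CH2:5]>>FC(F)(F)[N:7]1[CH2:4][N:9](C2CC2)[O:8][CH2:5]1`, C4-N7 forms and O8-C5 forms: these are the exo carbon to dipole oxygen path and the endo carbon to dipole oxygen path. In the other pairing, drawn as `C1CC1[N+:9](=[CH2:4])[O-:8].FC(F)(F)[N:7]=[CH2:5]>>FC(F)(F)[N:7]1[O:8][N:9](C2CC2)[CH2:4][CH2:5]1`, C4-C5 forms and O8-N7 forms: these are the exo carbon to dipole carbon path and the endo carbon to dipole carbon path.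

For the exo carbon to dipole carbon path and for the endo carbon to dipole carbon path alike: this way round is one of two ways in which these two partners could add; calculation alone does not settle which way such partners take in an experiment.

In the exo form the trifluoromethyl group on N7 points away from the dipole's middle atom, N9; in the endo form it points to the side of N9. Each product holds a five-membered ring. In both pairings C4-N9 drops to a single bond and N7-C5 drops to a single bond.

That leaves three open questions. How far have the new bonds come at each transition state? What barrier does each path have? Does the reaction energy go with it?

Take the bonds now. Here the bond orders are of Wiberg's kind, in the IAO basis, at B3LYP-D3(BJ)/def2-SVP. Begin with the oxygen pairing: the optimised structure has 2.25 Å for C4-N7 and 1.77 Å for O8-C5 at the transition state of the exo carbon to dipole oxygen path, and the two forming bonds have made 43% of their change in bond order on average. Next comes 2.03 Å for C4-N7 and 1.85 Å for O8-C5 at the transition state of the endo carbon to dipole oxygen path, and the two forming bonds have made 46% of their change in bond order on average. The other pairing brings 1.87 Å for C4-C5 and 2.33 Å for O8-N7 at the transition state of the exo carbon to dipole carbon path, and the two forming bonds have made 43% of their change in bond order on average. Its endo form has 1.79 Å for C4-C5 and 2.43 Å for O8-N7 at the transition state of the endo carbon to dipole carbon path, and the two forming bonds have made 45% of their change in bond order on average.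

For the energies, the level is ωB97M-V/def2-TZVP//B3LYP-D3(BJ)/def2-SVP in the gas phase and the energies are given in electronic energy, unless something else is named; a barrier is counted from the separated molecules. What barrier does each path have? In the calculation, in rising order of the barrier in electronic energy above the separated molecules at ωB97M-V/def2-TZVP//B3LYP-D3(BJ)/def2-SVP in the gas phase: the endo carbon to dipole oxygen path, 3.7 kcal/mol; the exo carbon to dipole oxygen path, 4.9 kcal/mol; the exo carbon to dipole carbon path, 12.3 kcal/mol; the endo carbon to dipole carbon path, 16.8 kcal/mol. Within the oxygen pairing, the barrier in electronic energy above the separated molecules at ωB97M-V/def2-TZVP//B3LYP-D3(BJ)/def2-SVP in the gas phase of the endo carbon to dipole oxygen path lies 1.2 kcal/mol below that of the exo carbon to dipole oxygen path. On these computed barriers, the endo carbon to dipole oxygen path is favoured over the exo carbon to dipole oxygen path, of the paths computed.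

What sets the four transition states apart? Start with how evenly the two new bonds come along on each path. In rising order of the synchronicity at the transition state: the endo carbon to dipole carbon path, 0.53; the exo carbon to dipole carbon path, 0.61; the exo carbon to dipole oxygen path, 0.71; the endo carbon to dipole oxygen path, 0.88. On the two dipole carbon paths, which new bond has come further? At the transition state of the exo carbon to dipole carbon path, O8-N7 is less advanced than C4-C5, and C4-C5 is further along than O8-N7 at the transition state of the endo carbon to dipole carbon path. And where along the path does each transition state stand? The transition state is central in all four paths.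

Turning to the products, in rising order of the reaction energy in electronic energy between the separate, relaxed molecules of the two sides at ωB97M-V/def2-TZVP//B3LYP-D3(BJ)/def2-SVP in the gas phase: the endo carbon to dipole oxygen path, -31.4 kcal/mol, and the exo carbon to dipole oxygen path, -31.4 kcal/mol, about the same; the endo carbon to dipole carbon path, -2.9 kcal/mol, and the exo carbon to dipole carbon path, -2.9 kcal/mol, about the same. Does the reaction energy go along with the barrier here?

Among the four paths, in every pair that differs in both, the lower barrier in electronic energy above the separated molecules at ωB97M-V/def2-TZVP//B3LYP-D3(BJ)/def2-SVP in the gas phase goes with the lower reaction energy between the separate, relaxed molecules of the two sides; in two further pairs the barrier differs though the reaction energy does not.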